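The reactant `CN(O)[CH2:7][CH2:3][O:1][CH3:9]` is an open chain: a methoxy group is joined through its oxygen to a two-carbon link, and the far carbon of that link carries a nitrogen bearing a methyl and a hydroxyl group. The whole step is `CN(O)[CH2:7][CH2:3][O:1][CH3:9]>>CN(O)[CH:7]=[CH2:3].[O:1]=[CH2:9].[H][H]`. As drawn, C7-H7, C3-O1 and C9-H9 break and H7-H9 forms, in a ring of six reacting atoms, and an N-vinyl hydroxylamine, formaldehyde and dihydrogen are set free. In the calculation, where the path ends, the product molecules lie side by side in one complex.

The IAO charges on the named atoms, at B3LYP-D3(BJ)/def2-SVP, in e, each at the reactant end of the path, at the transition state and at the product end: H7 0.12, 0.13, 0.01; C7 -0.15, -0.09, -0.04; C3 -0.03, -0.21, -0.39; O1 -0.38, -0.48, -0.34; C9 -0.17, -0.03, 0.16; H9 0.12, 0.03, -0.01. O1 is the ether oxygen, bonded to the methylene carbon C3 on one side and to the methyl carbon C9 on the other; of the three places it is at the transition state that O1 is most negative: by 0.10 e against the reactant end of the path, by 0.14 e against the product end. C3 is the chain carbon next to that oxygen and becomes the terminal carbon of the vinyl group; among the named atoms C3 has become more negative by 0.18 e on the way to the transition state, more than any other. C9 is the carbon of the methoxy group and ends as the carbonyl carbon of formaldehyde; among the named atoms C9 has become more positive by 0.14 e on the way to the transition state, more than any other.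

Bond by bond, the Wiberg order (IAO basis, at B3LYP-D3(BJ)/def2-SVP) at the reactant end of the path, the transition state, the product end: H7-H9 0.00, 0.37, 0.99; C7-H7 0.95, 0.41, 0.00; C3-O1 0.97, 0.30, 0.00; C9-H9 0.95, 0.51, 0.00; C3-C7 0.99, 1.42, 1.83; C9-O1 0.98, 1.41, 1.96. C3-O1 is the bond between the ether oxygen and the two-carbon link, and H7-H9 joins a hydrogen of the carbon next to nitrogen with a hydrogen of the methoxy group; at the transition state C3-O1, which breaks, has gone through 70% of its change in bond order, the most among the bonds that form or break, and H7-H9, which forms, through 38%, the least. The Wiberg orders of an atom's own changing bonds, summed at the reactant end of the path, then at the transition state, then at the product end: O1 (C3-O1 and C9-O1): 1.95, 1.71, 1.96, with its lowest value at the transition state; C3 (C3-O1 and C3-C7): 1.96, 1.72, 1.83, with its lowest value at the transition state; C9 (C9-H9 and C9-O1): 1.93, 1.92, 1.96, with less than 0.10 between the three. Where a labelled atom with two or more changing bonds is more negative at the transition state than at either end of the path, the sum of these bonds' orders is lowest at the transition state, by 0.10 or more against both ends, in 95 of every 100 such atoms in the steps computed for this set as this one was, neither lowest nor highest by that much in 5, and highest in 0; O1 belongs to the 95 with the lowest sum at the transition state. For this fragmentation of the ether chain the computed path has a barrier of 85.4 kcal/mol in electronic energy above the minimum at the reactant end of the path at ωB97M-V/def2-TZVP//B3LYP-D3(BJ)/def2-SVP in the gas phase.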